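`[CoH:4]<-1(<-[CH:1](CN2CCc3c(cccc3CC2)Cl)=[CH2:6]1)(<-[C-:5]#[O+])(<-[C-]#[O+])<-[P:3](c1ccccc1)(c1ccccc1)c1ccccc1`

Our organic partner is an allyl group on the ring nitrogen of a chlorinated benzazepine, and it sits on cobalt through its alkene, C1-C6. We put the whole step on the board: `[CoH:4]<-1(<-[CH:1](CN2CCc3c(cccc3CC2)Cl)=[CH2:6]1)(<-[C-:5]#[O+])(<-[C-]#[O+])<-[P:3](c1ccccc1)(c1ccccc1)c1ccccc1>>[Co:4](<-[C-:5]#[O+])(<-[P:3](c1ccccc1)(c1ccccc1)c1ccccc1)([C@H:1]([CH3:6])CN1CCc2c(Cl)cccc2CC1)<-[C-]#[O+]`. An arrow in the drawing shows a ligand atom that lends electrons to the metal, and arrows from neighbouring carbons stand together for one side-on hold. Reading outward from the metal, we find H4 bonded to Co4, with both alkene carbons held beside it. In the starting complex Co4 holds triphenylphosphine and two carbon monoxide ligands. The label C5 marks the carbon of one carbonyl ligand. Out on the organic side, a methylene group links C1 to the ring nitrogen, the fused benzene ring carries the chlorine, and C6 is the terminal methylene of the alkene. Now we look at the end of the drawing, where C1 sits on Co4 as a branched alkyl carbon and C6 has become a methyl group carrying the former H4. The step is a hydride shift from cobalt to the end carbon of a bound alkene. C6-H4 forms while Co4-H4 and Co4-C6 turn into an agostic contact. The source of the structures and energies is OrbMol v2, a neural network potential; OrbMol v2 imitates ωB97M-V/def2-TZVPD, and a small network taught at this level on similar steps corrected both geometries and energies. All three points were treated as singlets.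

The drawing leaves us several questions, and we take them in turn. How is the alkene set against the hydrogen it must receive? The alkene starts turned across the bond from Co4 to H4 and has not fully lined up at the saddle point. Where does the phosphine stand as the hydrogen moves? At the start P3 stands beside H4 on Co4, and at the end it still stands beside H4. Does H4 keep any tie to the metal once it sits on C6? It is not drawn, but at the end H4 and C6 are still held by Co4, an agostic contact.

Next we ask whether the hydrogen sits nearer cobalt or carbon at the top of the climb. At the saddle point Co4-H4 is 1.48 Å; it is 1.47 Å in the first minimum and 1.71 Å in the second minimum. C6-H4 is 1.63 Å at the transition state and 1.17 Å in the second minimum. Does C6 let go of cobalt as H4 arrives? In the first minimum Co4-C6 is 2.05 Å, at the saddle point 2.09 Å, in the second minimum 2.18 Å. Does C1-C6 become a single bond along the way? In the first minimum C1-C6 is 1.39 Å, at the saddle point 1.41 Å, in the second minimum 1.49 Å. How does C1 settle on the metal? At the transition state Co4-C1 is 2.07 Å, in the second minimum 1.97 Å. What does the carbonyl at C5 do meanwhile? At the saddle point Co4-C5 measures 1.77 Å; it is 1.82 Å in the first minimum and 1.75 Å in the second minimum. Which angles frame the moving hydrogen? The angle C1-Co4-H4 is 86° at the transition state. The angle Co4-H4-C6 is 84° at the saddle.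

What does all this cost us? Gas-phase electronic energy is meant, counted from the first minimum. The path begins with a climb of 11.8 kcal/mol to the saddle point. The path started from one starting conformer. Counted from the start, the final form is 2.7 kcal/mol higher. Forms with the ligands rearranged were not computed. No other reactive group of the molecule was tested. The electronic energies include no zero-point energy, and a hydrogen moves in this step. The drawing fixed which carbon ends on cobalt, and the calculation did not choose it.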